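Which bonds have to be made and broken in `C[C:2]#[N+:5][CH2-:4].CO/[CH:6]=[CH:1]/C=O>>CO[C@@H:6]1[C:2](C)=[N:5][CH2:4][C@H:1]1C=O`, and what sits at the reacting atoms on each side? As drawn, from left to right, this step is a 1,3-dipolar cycloaddition of a nitrile ylide to an alkene.

C2-C6 and C4-C1 are the two bonds to be made, and both are new on the product side. Of the bonds drawn on the left, C6-C1 drops to a single bond, and the carbon-nitrogen triple bond of the ylide stands as a carbon-nitrogen double bond in the product; no link between two atoms is gone altogether. The left side holds two molecules. The nitrile ylide is a chain of C2, N5 and C4, with a formal positive charge on N5 and a formal negative charge on C4; C2 bears a methyl group, and C4 is a methylene end with two hydrogens. The alkene bears a methoxy group and a hydrogen on C6 and a formyl group and a hydrogen on C1, and its double bond is drawn E. The right side holds one molecule, an uncharged ring of five atoms, four carbons and one nitrogen, with an imine double bond in the ring. In that ring, C6 and C1 are drawn as stereocentres, each with one hydrogen.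

Reaction energies are differences between the separate, relaxed molecules of the two sides; both levels are run on one set of geometries, from B3LYP-D3(BJ)/def2-SVP; the energies are electronic, in the gas phase. This step's reaction energy is -53.1 kcal/mol at B3LYP/def2-SVP and -60.3 kcal/mol at B3LYP-D3(BJ)/def2-SVP; that is a shift of -7.2 kcal/mol. Within the class, over 262 counted steps, the shift has a median of -7.4 kcal/mol, eight of ten from -9.0 kcal/mol to -6.1 kcal/mol; among those counted, this step lies inside that span. As to a further step of the class, its reaction energy at B3LYP/def2-SVP less 7.4 kcal/mol stands for the one at B3LYP-D3(BJ)/def2-SVP; 1.6 kcal/mol is the margin (how far that span reaches from its median); the margin is on the shift between the two levels alone, not on how accurate either level is. Applied to this step, the rule turns -53.1 kcal/mol into -60.5 kcal/mol (less 7.4 kcal/mol); the value computed at B3LYP-D3(BJ)/def2-SVP is -60.3 kcal/mol, 0.2 kcal/mol away, inside the margin. On the same geometries the more reliable ωB97M-V/def2-TZVP gives this step a reaction energy of -68.3 kcal/mol.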